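How high is the barrier of the step `C/[CH:9]=[CH:3]/[CH:1]=[CH2:2].c1cc(C[CH:6]=[O:4])co1>>C[C@@H:9]1[CH:3]=[CH:1][CH2:2][C@@H:6](Cc2ccoc2)[O:4]1`, and how far does that number differ from one level of theory to another?

At the saddle point the reacting atoms form a ring of six atoms, C2, C1, C3, C9, O4 and C6, and the transition state is exo. In the diene, C2 is the methylene end and C9 carries the methyl group. In the aldehyde, C6 is the carbonyl carbon and O4 its oxygen. As drawn, from left to right, this step is a hetero-Diels-Alder reaction of a diene with a heterodienophile. Reading the two sides of the drawing, C2-C6 forms and C9-O4 forms. C6-O4 drops to a single bond, C2-C1 and C3-C9 drop to single bonds, and C1-C3 rises to a double bond. The product is a six-membered ring of five carbons and one oxygen, with a double bond between C1 and C3.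

The saddle point and the minima on both sides were optimised at B3LYP-D3(BJ)/def2-SVP, and every other level is a single point on those geometries. What does this mean for the height of the barrier, and what for the energy of the whole step? Here the level is B3LYP-D3(BJ)/def2-SVP in the gas phase, energies are told in electronic energy and a barrier is measured from the separated molecules, save where something else is named.

The calculation starts from a barrier that comes to 17.1 kcal/mol in electronic energy above the separated molecules at B3LYP-D3(BJ)/def2-SVP in the gas phase. A single point with another functional in the same basis set yields a barrier that comes to 20.0 kcal/mol in electronic energy above the separated molecules at ωB97X-D/def2-SVP//B3LYP-D3(BJ)/def2-SVP in the gas phase. The same functional in a different basis set then brings a barrier that comes to 21.4 kcal/mol in electronic energy above the separated molecules at ωB97X-D/6-311+G(d,p)//B3LYP-D3(BJ)/def2-SVP in the gas phase.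

Now the reaction energies. The level of the geometries has a reaction energy of -26.7 kcal/mol in electronic energy between the separate, relaxed molecules of the two sides at B3LYP-D3(BJ)/def2-SVP in the gas phase. The first single point comes to a reaction energy of -32.5 kcal/mol in electronic energy between the separate, relaxed molecules of the two sides at ωB97X-D/def2-SVP//B3LYP-D3(BJ)/def2-SVP in the gas phase. The second single point stands at a reaction energy of -27.7 kcal/mol in electronic energy between the separate, relaxed molecules of the two sides at ωB97X-D/6-311+G(d,p)//B3LYP-D3(BJ)/def2-SVP in the gas phase.

What remains is the size of each shift in the barrier, taken in the same order of levels. Going from B3LYP-D3(BJ)/def2-SVP to ωB97X-D/def2-SVP//B3LYP-D3(BJ)/def2-SVP, in electronic energy in the gas phase, raises the barrier, counted from the separated molecules, by 2.9 kcal/mol. Going from B3LYP-D3(BJ)/def2-SVP to ωB97X-D/6-311+G(d,p)//B3LYP-D3(BJ)/def2-SVP, in electronic energy in the gas phase, raises the barrier, counted from the separated molecules, by 4.3 kcal/mol.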